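The question is what this reaction does to its reacting atoms and what barrier it has. In `COC[C:4](=[O:7])[C@H:3](C)[Si:1](C)(C)C>>COC/[C:4]([O:7][Si:1](C)(C)C)=[CH:3]/C`, a trimethylsilyl group sits on C3, right next to the carbonyl carbon C4. The step drawn here, read from left to right, is a 1,3-shift of a silyl group from carbon to oxygen. The reactant `COC[C:4](=[O:7])[C@H:3](C)[Si:1](C)(C)C` is a ketone. Besides the silicon Si1 and the carbonyl carbon C4, C3 carries a hydrogen and a methyl group, so four different groups surround it, and it is drawn as a stereocentre with a defined configuration. C4 carries the doubly bonded oxygen O7 and a methoxymethyl group, in which a methylene carbon joins C4 to the ether oxygen. Si1 bears three methyl groups, and all three stay on it in both structures. The reacting atoms form a chain in the reactant, running from Si1 through C3 and C4 to O7, and Si1 and O7 share no bond there. As drawn, the methoxymethyl group takes part in none of the bond changes, and the hydrogen and the methyl group on C3 stay where they are. Four bonds change in this step. Si1-C3 breaks. Si1-O7 forms. C3-C4 rises to a double bond. C4-O7 drops to a single bond. The product `C/[CH:3]=[C:4](/COC)[O:7][Si:1](C)(C)C` is a silyl enol ether: O7 now bears the silyl group, and in the new carbon-carbon double bond the methyl group on C3 and the methoxymethyl group on C4 stand on opposite sides as drawn. C3 is no longer a stereocentre. Counted from the reactant at its lowest located minimum; in this class one molecule passes through the saddle point; all at B3LYP-D3(BJ)/def2-SVP in the gas phase, the geometries and harmonic frequencies too. The energy that vibrations keep at absolute zero, the zero-point energy, differs between starting point and saddle point: that difference is added. 38.4 kcal/mol in electronic energy, 37.5 kcal/mol with zero-point energy: a correction of -0.9 kcal/mol. 135 reactions of the class are counted: their median correction is -1.0 kcal/mol, and four of five run from -1.2 kcal/mol to -0.8 kcal/mol. Among these reactions a correction of -1.0 kcal/mol brought the electronic barrier to the one with zero-point energy, within a margin of 0.2 kcal/mol, in at least four cases in five. 38.4 kcal/mol less 1.0 kcal/mol leaves 37.4 kcal/mol; computed: 37.5 kcal/mol; the gap, 0.1 kcal/mol, lies inside the margin.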